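`N[C:3](=O)[CH:7]1[C:6](=O)[O:4][NH:9]1`

The bonds change within a ring of five reacting atoms at the saddle point: C3, C7, N9, O4 and C6. The reactant `N[C:3](=O)[CH:7]1[C:6](=O)[O:4][NH:9]1` is a four-membered ring built from C7, C6, O4 and N9, with a carbonyl oxygen on C6 and a primary amide group whose carbon, C3, hangs on C7. The product `N[C:3](=O)/[C:6]([O-])=[CH:7]\[NH+:9]=[O:4]` is an open chain. Reading one structure against the other gives the changes. C6-O4 breaks, which opens the small ring. C7-C3 breaks and C6-C3 forms, so the amide carbon moves from C7 to its neighbour C6. N9-O4 rises to a double bond, and the nitrogen is drawn with a positive formal charge. The oxygen that was the carbonyl oxygen on C6 is drawn with a negative formal charge, and C6 and C7 are now joined by a double bond. One new bond and two broken bonds are packed into a single step.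

How high is the barrier of such a step, and how does the number depend on the level at which the energy is evaluated? The saddle point and the minima on both sides of it were optimised at B3LYP-D3(BJ)/def2-SVP in the gas phase; every other level is a single point on those structures. As a convention, energies are given in electronic energy at B3LYP-D3(BJ)/def2-SVP in the gas phase, unless something else is named, and a barrier is counted from the minimum at the reactant end of the path. At the geometry's own level the step has a 55.4 kcal/mol barrier in electronic energy above the minimum at the reactant end of the path at B3LYP-D3(BJ)/def2-SVP in the gas phase. The product end of the path lies at a reaction energy in electronic energy between the minima at the two ends of the path at B3LYP-D3(BJ)/def2-SVP in the gas phase that comes to 11.5 kcal/mol.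

The level named next has the same basis set. It yields a 55.8 kcal/mol barrier in electronic energy above the minimum at the reactant end of the path at B3LYP/def2-SVP//B3LYP-D3(BJ)/def2-SVP in the gas phase. Measured against the starting value, in electronic energy in the gas phase, the change from B3LYP-D3(BJ)/def2-SVP to B3LYP/def2-SVP//B3LYP-D3(BJ)/def2-SVP moves the barrier, counted from the minimum at the reactant end of the path, by 0.3 kcal/mol, which counts as about the same. For the two ends of the path this level returns a reaction energy in electronic energy between the minima at the two ends of the path at B3LYP/def2-SVP//B3LYP-D3(BJ)/def2-SVP in the gas phase that comes to 11.4 kcal/mol.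

The third level has another name in both of its parts. Here the calculation finds a 60.1 kcal/mol barrier in electronic energy above the minimum at the reactant end of the path at ωB97M-V/def2-TZVP//B3LYP-D3(BJ)/def2-SVP in the gas phase. With it goes a reaction energy in electronic energy between the minima at the two ends of the path at ωB97M-V/def2-TZVP//B3LYP-D3(BJ)/def2-SVP in the gas phase that comes to 20.3 kcal/mol. As for the barrier's shift, in electronic energy in the gas phase, the change from B3LYP-D3(BJ)/def2-SVP to ωB97M-V/def2-TZVP//B3LYP-D3(BJ)/def2-SVP raises the barrier, counted from the minimum at the reactant end of the path, by 4.7 kcal/mol.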